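Student: How can I put a number on the barrier of this rearrangement before anybody has treated it, and how good is such a number?

Start with the bonds. The reactant is `CC[N@@H+:6]([O-:9])[C:7](N)=O`, the product `CC[NH:6][O:9][C:7](N)=O`. In the reactant N6 carries an ethyl group, a hydrogen, the oxide oxygen O9 and the carbamoyl carbon C7; N6 is drawn with a positive formal charge and O9 with a negative one. In the product C7 sits on O9, and N6 keeps its ethyl group, its hydrogen and O9, with the formal charges gone. So C7-O9 forms and N6-C7 breaks. The carbamoyl group moves from nitrogen to the neighbouring oxygen, and the three reacting atoms N6, C7 and O9 form a ring of three atoms at the transition state. Which other reactions change the same two bonds? We come back to that question once the case itself is on the page.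

How high is the climb for this molecule? One convention comes ahead of the energies: unless something else is named, an energy here is an electronic energy at ωB97M-V/def2-TZVP on geometries from B3LYP-D3(BJ)/def2-SVP in the gas phase, and a barrier is counted from the minimum at the reactant end of the path. For the shift of C7 the calculation finds an 18.8 kcal/mol barrier in electronic energy above the minimum at the reactant end of the path at ωB97M-V/def2-TZVP//B3LYP-D3(BJ)/def2-SVP in the gas phase. What lies at the other end of the path? The product side comes out with a reaction energy of -22.2 kcal/mol in electronic energy between the minima at the two ends of the path at ωB97M-V/def2-TZVP//B3LYP-D3(BJ)/def2-SVP in the gas phase. On the place of the saddle point along the path, the saddle point is early.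

Now to the relatives, and to what makes them relatives.

The members of the class share this much: C7-O9 forms, and N6-C7 breaks, from one reactant molecule, in the RGD1 data set, computed anew at B3LYP-D3(BJ)/def2-SVP. Nothing else is shared by rule. The numbers of the class are counted over the 47 reactions of this class from the RGD1 data set that we have computed anew, each with a path of our own that joins its two ends.

Where does the middle of this group lie? The anchor is a median barrier of the class of 27.2 kcal/mol in electronic energy above the minimum at the reactant end of the path. Toward the bottom of the spread stands a 10th-percentile barrier of the class of 18.2 kcal/mol. The reaction energies of the group have a middle of their own, a median reaction energy of the class of -24.0 kcal/mol in electronic energy.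

What does the card say about our molecule when our molecule is taken out of the count? Here the class card's estimate of 27.5 kcal/mol for the barrier in electronic energy above the minimum at the reactant end of the path at ωB97M-V/def2-TZVP//B3LYP-D3(BJ)/def2-SVP in the gas phase, made without this reaction, came out 8.7 kcal/mol too high. How reliable is this way of estimating over the whole group? The test gives a mean absolute error of 8.0 kcal/mol for the card's own estimate of the barrier in electronic energy (the median of the other members), each member left out in turn.

The same game can be played with geometry. How long are the two changing bonds at the saddle points of the group? The count yields a median C7-O9 length of 1.71 Å at the transition states of the class and a median N6-C7 length of 1.59 Å. The breaking bond has a spread toward the long side, with a 90th-percentile N6-C7 length of 1.99 Å. What did the card foresee for this molecule? For the forming bond, the class card's estimate of 1.71 Å for C7-O9 at the transition state, made without this reaction, came out 0.01 Å too long. For the breaking bond, the class card's estimate of 1.59 Å for N6-C7 at the transition state, made without this reaction, came out 0.05 Å too long. The optimised saddle point itself has 1.70 Å for C7-O9 and 1.54 Å for N6-C7 at the transition state. Which of the two bonds has come further there? A word on the yardstick: the bond orders are of Wiberg's kind, in the IAO basis, at B3LYP-D3(BJ)/def2-SVP. By that yardstick, at the transition state, N6-C7 is less advanced than C7-O9.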